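In `[N-:5]=[N+:7]=[O:2].CCCC[C:6]#[CH:9]>>CCCC[c:6]1[o:2][n:7][n:5][cH:9]1`, two bonds have to be made, O2-C6 and N5-C9, and none has to be broken. As drawn, from left to right, this step is a 1,3-dipolar cycloaddition of nitrous oxide to an alkyne. Nitrous oxide, `[N-:5]=[N+:7]=[O:2]`, is an open chain of three atoms: terminal N5 carries the formal negative charge, central N7 the formal positive charge, and O2 stands at the other end, doubly bonded to N7 as drawn. The alkyne `CCCC[C:6]#[CH:9]` has its triple bond, C6-C9, at the end of the carbon chain: C6 bears the butyl group and C9 bears one hydrogen. In the product `CCCC[c:6]1[o:2][n:7][n:5][cH:9]1`, the two new bonds close a five-membered ring. C6 now bears O2 and the butyl group, and C9 bears N5 and its hydrogen. O2-N7 drops to a single bond, and C6-C9 is a double bond of the ring. Barriers from the separated molecules, in electronic energy, in the gas phase, on geometries optimised at B3LYP-D3(BJ)/def2-SVP. At B3LYP/def2-SVP this step's barrier is 26.0 kcal/mol, at B3LYP-D3(BJ)/def2-SVP 22.7 kcal/mol: a move by -3.3 kcal/mol. The moves of 119 steps computed alike in its class have the median -4.4 kcal/mol; eight of ten of those steps lie between -5.2 kcal/mol and -3.9 kcal/mol: this step lies over the upper end of that span. The B3LYP-D3(BJ)/def2-SVP barrier of a next step computed alike is estimated from its B3LYP/def2-SVP barrier by adding the class's median, and 0.8 kcal/mol is the allowance: for eight of ten or more of the counted steps the allowance was enough. The bare distance between this step's two barriers is 3.3 kcal/mol; the sum comes to 21.6 kcal/mol with the median, 1.1 kcal/mol away: outside the allowance. This step belongs to the 119 steps counted.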